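When I swap the aryl group on an azide for another one, how much of the climb to the triazole actually moves?

Take the pentafluorophenyl member as drawn: `Fc1c(F)c(F)c([N:1]=[N+:2]=[N-:3])c(F)c1F.C[C:4]#[C:7]c1ccoc1>>C[c:4]1[n:1](-c2c(F)c(F)c(F)c(F)c2F)[n:2][n:3][c:7]1-c1ccoc1`. An aryl azide meets an internal alkyne. The azide nitrogen that carries the aryl group is N1, the terminal nitrogen is N3, and N2 stands between them. The alkyne carbon with the methyl group is C4, and the one with the furan ring is C7. Two bonds form, N1-C4 and N3-C7, and nothing on the drawing breaks. At the transition state the reacting atoms form a ring of five atoms. Those three nitrogens and two carbons end up as the ring of the triazole, with the aryl-bearing N1 beside the methyl-bearing C4 and N3 beside the furan-bearing C7. The azide has two different ends and the alkyne has two different carbons, and every member treated here joins N1 to C4 and N3 to C7.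

What changes from member to member is the group on N1, while the alkyne `CC#Cc1ccoc1` stays the same in all five. That group is always a benzene ring bonded directly to N1, and the members sort into three groups by where the ring's substituents stand. In `[N-:3]=[N+:2]=[N:1]c1ccc([N+](=O)[O-])cc1` and `N#Cc1ccc([N:1]=[N+:2]=[N-:3])cc1`, the 4-nitrophenyl and 4-cyanophenyl members, the nitro or cyano group stands three ring bonds away from the carbon bonded to N1. In `[N-:3]=[N+:2]=[N:1]c1cccc([N+](=O)[O-])c1` and `N#Cc1cccc([N:1]=[N+:2]=[N-:3])c1`, the 3-nitrophenyl and 3-cyanophenyl members, the same two groups stand two ring bonds away from that carbon. In `[N-:3]=[N+:2]=[N:1]c1c(F)c(F)c(F)c(F)c1F`, the pentafluorophenyl member, every other ring carbon carries a fluorine, including the two right beside the carbon bonded to N1.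

As someone choosing an azide, I have three things to ask about: the height of the climb, the energy given out, and the shape at the top. Does moving a nitro group round the ring shift the barrier? Does trading nitro for cyano? Does the ring with five fluorines stand apart?

For the numbers that come next, unless something else is named, an energy here is an electronic energy at ωB97M-V/def2-TZVP on geometries from B3LYP-D3(BJ)/def2-SVP in the gas phase and a barrier is counted from the separated molecules. The calculation lines the members up in rising order of the barrier in electronic energy above the separated molecules at ωB97M-V/def2-TZVP//B3LYP-D3(BJ)/def2-SVP in the gas phase: the pentafluorophenyl member, 19.2 kcal/mol; the 3-nitrophenyl member, 20.9 kcal/mol, and the 3-cyanophenyl member, 21.1 kcal/mol, and the 4-cyanophenyl member, 21.3 kcal/mol, and the 4-nitrophenyl member, 21.3 kcal/mol, about the same. Across the five, that comes to a range of 2.1 kcal/mol between the lowest and the highest value of the barrier in electronic energy above the separated molecules at ωB97M-V/def2-TZVP//B3LYP-D3(BJ)/def2-SVP in the gas phase in the series.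

Now the other end of the drawing, the triazole itself. Does the energy given out change from member to member as well? Start with a reaction energy for the pentafluorophenyl member of -70.7 kcal/mol in electronic energy between the separate, relaxed molecules of the two sides at ωB97M-V/def2-TZVP//B3LYP-D3(BJ)/def2-SVP in the gas phase. Beside it stands a reaction energy for the 3-nitrophenyl member of -70.4 kcal/mol in electronic energy between the separate, relaxed molecules of the two sides at ωB97M-V/def2-TZVP//B3LYP-D3(BJ)/def2-SVP in the gas phase. Next to that comes a reaction energy for the 3-cyanophenyl member of -70.1 kcal/mol in electronic energy between the separate, relaxed molecules of the two sides at ωB97M-V/def2-TZVP//B3LYP-D3(BJ)/def2-SVP in the gas phase. The computed series continues with a reaction energy for the 4-cyanophenyl member of -69.4 kcal/mol in electronic energy between the separate, relaxed molecules of the two sides at ωB97M-V/def2-TZVP//B3LYP-D3(BJ)/def2-SVP in the gas phase. Alongside it there is a reaction energy for the 4-nitrophenyl member of -69.1 kcal/mol in electronic energy between the separate, relaxed molecules of the two sides at ωB97M-V/def2-TZVP//B3LYP-D3(BJ)/def2-SVP in the gas phase.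

That leaves the top of the climb, where both new bonds are in the making. By bond order is meant the Wiberg bond order in the IAO basis, at B3LYP-D3(BJ)/def2-SVP. The transition state is early in all five members. Which of the two new bonds is the tighter in each member? In the optimised structure, N3-C7 at the transition state of the pentafluorophenyl member, 2.14 Å, is shorter than N1-C4, 2.28 Å. With the groups opposite the azide, N3-C7 at the transition state of the 4-cyanophenyl member, 2.11 Å, is shorter than N1-C4, 2.30 Å, and N3-C7 at the transition state of the 4-nitrophenyl member, 2.10 Å, is shorter than N1-C4, 2.31 Å. Moving those groups one ring position round, N1-C4 at the transition state of the 3-cyanophenyl member, 2.30 Å, is longer than N3-C7, 2.12 Å, and N1-C4 at the transition state of the 3-nitrophenyl member, 2.31 Å, is longer than N3-C7, 2.11 Å.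

Distances are one reading, and bond orders are a second. How far has each bond come toward what it is in the triazole? On that count, N1-C4 has covered 19% of the way to its product bond order at the transition state of the pentafluorophenyl member, and N3-C7 has covered 24% of the way to its product bond order. With a cyano group moved round the ring, N1-C4 has covered 19% of the way to its product bond order at the transition state of the 3-cyanophenyl member, and N3-C7 has covered 24% of the way to its product bond order. With a nitro group opposite the azide, N1-C4 has covered 19% of the way to its product bond order at the transition state of the 4-nitrophenyl member, and N3-C7 has covered 25% of the way to its product bond order.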